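Start at the reactant end of the path, where every bond still stands as drawn, and take nothing on trust. The step to examine is `C[Si](C)(C)[C:9](/[CH:5]=[CH:8]/C)=[CH:1]/[CH3:2]>>C[Si](C)(C)/[C:9](=[CH:5]/[CH2:8]C)[CH:1]=[CH2:2]`. Read the left side atom by atom. C9 carries the trimethylsilyl group and has a double bond to C1 and a single bond to C5. C1 bears C2, a methyl carbon, and H2 is one of the hydrogens on C2. C5 has a double bond to C8, and C8 bears a methyl group of its own. Now the right side. The former H2 stands on C8, which has become the methylene carbon of an ethyl group, and C2 is a terminal methylene carbon. The silicon group stays on C9 on both sides.

The drawing demands this much: H2-C2 breaks and H2-C8 forms. C2-C1 rises to a double bond, C1-C9 drops to a single bond, C9-C5 rises to a double bond, and C5-C8 drops to a single bond. The chain C2, C1, C9, C5, C8 links the carbon that H2 leaves to the carbon that H2 reaches. The step drawn here, read from left to right, is a [1,5]-sigmatropic hydrogen shift.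

A name is a claim about the drawing, and the numbers remain to be asked for. Any figure needs its terms stated: the setting, unless another is named: electronic energy, B3LYP-D3(BJ)/def2-SVP, the gas phase, with a barrier measured from the minimum at the reactant end of the path. As for how the bonds are counted, charges are IAO charges and bond orders are Wiberg bond orders in the IAO basis.

Where does H2 stand between C2 and C8 at a point near the reactant end? Once 3% of the stretch of the path in which the bonds change lies behind, the electronic energy at B3LYP-D3(BJ)/def2-SVP in the gas phase has come to 15.7 kcal/mol above the minimum at the reactant end of the path; H2-C8 measures 2.01 Å (bond order 0.05), H2-C2 measures 1.11 Å (0.90).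

H2 has C2 on one side and C8 on the other. Where on the stretch does the transition state lie? The transition state lies at 48% of the stretch of the path in which the bonds change. How high is it? The calculation gives a 35.5 kcal/mol barrier above the minimum at the reactant end of the path, in electronic energy at B3LYP-D3(BJ)/def2-SVP in the gas phase. A second calculation gives a 39.5 kcal/mol barrier above the minimum at the reactant end of the path, in electronic energy at ωB97M-V/def2-TZVP//B3LYP-D3(BJ)/def2-SVP in the gas phase. And how far have the bond changes come there? Judged by how far the bond changes have come at the transition state, 51% on average (under 40% early, over 60% late), the transition state is central; the per cent of the stretch says where it lies on the way, which is another measure.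

Look again at H2, C8 and C2: what do H2-C8 and H2-C2 measure at the next point along? Once 51% of the stretch of the path in which the bonds change lies behind, the electronic energy at B3LYP-D3(BJ)/def2-SVP in the gas phase has come to 35.2 kcal/mol above the minimum at the reactant end of the path; H2-C8 measures 1.38 Å (bond order 0.52), H2-C2 measures 1.49 Å (0.40). The point at 51% of that stretch is not the path's end: its energy stands 31.7 kcal/mol above the minimum at the product end of the path. The calculation finds a 3.5 kcal/mol reaction energy between the minima at the two ends of the path, in electronic energy at B3LYP-D3(BJ)/def2-SVP in the gas phase.

Do H2-C2 and H2-C8 change together, or does one run ahead of the other? Along the path H2-C2 and H2-C8 change together.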